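`O=c1o[cH:8][cH:3][cH:6][cH:2]1.O=C[C:1](F)=[CH2:4]>>O=C[C@@:1]1(F)[C@@H:8]2OC(=O)[C@@H:2]([CH:6]=[CH:3]2)[CH2:4]1`

`O=c1o[cH:8][cH:3][cH:6][cH:2]1.CC[C:1](C=O)=[CH2:4]>>CC[C@:1]1(C=O)[C@@H:8]2OC(=O)[C@@H:2]([CH:6]=[CH:3]2)[CH2:4]1`

One class holds both reactions shown: taken from left to right as drawn, either one is a Diels-Alder reaction of a 2-pyrone with an alkene.

One swap between the two: where the fluoro member has fluorine on C1, the ethyl member has an ethyl group. Left-hand side, both members: the pyrone, a six-membered ring running through the ring oxygen, C8, C3, C6, C2 and the carbonyl carbon, plus an alkene with a methylene end, C4, and a substituted end, C1, which bears a formyl group and the swapped group. Right-hand side: one bicyclic molecule per member. New bonds, both members: C2-C4 forms and C8-C1 forms. That closes a six-membered carbon ring through C1, C4, C2, C6, C3 and C8, bridged across C8 and C2 by the ring oxygen and the carbonyl carbon. Gone: three double bonds. C2-C6, C3-C8 and C4-C1 each drop to a single bond, and C6-C3 rises to a double bond. The swapped group sits directly on C1 on both sides: on an atom whose bonds change. On the left C1 is an alkene carbon; on the right it is a ring carbon bonded to C4, C8, the formyl carbon and the swapped group.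

Both reaction energies are defined alike: the difference between the separate, relaxed molecules of the two sides, with the left-hand side subtracted; only the medium changes; the reaction energies stay electronic and at B3LYP-D3(BJ)/def2-SVP; two reaction energies within 1.0 kcal/mol of each other are too close to call; otherwise the more negative one is named as the lower; reactants and products keep their gas-phase structures, and the solvent model is applied to these in a single-point calculation. In the gas phase the reaction energy of the fluoro member is -22.6 kcal/mol and that of the ethyl member -20.6 kcal/mol; the two differ by 2.0 kcal/mol, with the fluoro member the lower. The reaction energies in a conductor-like polarizable continuum model of toluene are -22.6 kcal/mol (the fluoro member) and -19.9 kcal/mol (the ethyl member); the difference comes to 2.7 kcal/mol, and the lower value belongs to the fluoro member. The difference, the ethyl member's reaction energy less the fluoro member's, is itself a reaction energy: that of a formal exchange, the ethyl member's reaction run forwards and the fluoro member's run backwards. On going from the gas phase to the conductor-like model of toluene the reaction energy of the fluoro member shifts by 0.0 kcal/mol, the one of the ethyl member by +0.7 kcal/mol; the difference was +2.0 kcal/mol and becomes +2.7 kcal/mol: a change of 0.7 kcal/mol. From 125 reactions of this class 178 pairs were formed and counted: the median sizes are 0.5 kcal/mol for the shift of a reaction energy and 0.2 kcal/mol for the change of a difference; in eight pairs out of ten the change stays at 0.4 kcal/mol or less; 124 pairs can be ranked in the gas phase, and in the conductor-like model of toluene the ranking is unchanged in 120, reversed in none and lost, as too close, in 4; this pair was itself counted. If the pair is a new one of this class, no correction is applied: the difference in the gas phase is taken over in the conductor-like model of toluene, and eight times out of ten that misses by 0.4 kcal/mol or less; of the 124 ranked pairs the ranking survives in 120; for a single reaction energy the median shift is 0.5 kcal/mol, two times the difference's 0.2 kcal/mol or more; whether the continuum model is right in itself, these counts do not say. This pair's own difference changes by 0.7 kcal/mol between the two settings, outside the rule's 0.4 kcal/mol; and the fluoro member keeps the lower reaction energy from the gas phase to the conductor-like model of toluene.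

How often such an estimate holds was counted on some computed cases of the class; for further cases it may hold less often.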